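`COC(OC)[C@@H:2](C)[C:4](=O)[CH:9]=[N+:1]=[N-:5]`

Start with what has to happen to the bonds. One bond forms, C2-C9, and two break, C2-C4 and C9-N1. In the reactant `COC(OC)[C@@H:2](C)[C:4](=O)[CH:9]=[N+:1]=[N-:5]`, C2 is the stereocentre that bears a methyl group and the carbon with the two methoxy groups, and it is bonded to the carbonyl carbon C4. Next door to C4 stands C9, which carries one hydrogen and the two nitrogens N1 and N5. So C2 has to shift from C4 over to C9 while the nitrogens leave. C4-C9 rises to a double bond, N1-N5 ends up as the triple bond of the nitrogen molecule `N#N`, and what stays behind is `COC(OC)[C@@H:2](C)[CH:9]=[C:4]=O`, with C4 still holding its oxygen. As drawn, from left to right, this step is a Wolff rearrangement.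

Anyone planning around this step wants one figure for it, and that is where the questions begin. How high is the saddle point? Counted from where? And how much does the figure move when the energies come from another method while the structures stay as they are?

To put a figure on the step, note that what follows is electronic energy at ωB97M-V/def2-TZVP on geometries from B3LYP-D3(BJ)/def2-SVP in the gas phase wherever nothing else is named, with each barrier counted from the reactant at its lowest located minimum. On that basis the calculation gives a barrier of 32.8 kcal/mol in electronic energy above the reactant at its lowest located minimum at ωB97M-V/def2-TZVP//B3LYP-D3(BJ)/def2-SVP in the gas phase.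

There is one molecule on the left of the arrow, so there are no separated partners and no complex to weigh against each other. The path itself offers another place to begin, though. From that end, the same saddle point carries a barrier of 33.4 kcal/mol in electronic energy above the minimum at the reactant end of the path at ωB97M-V/def2-TZVP//B3LYP-D3(BJ)/def2-SVP in the gas phase.

Now the other dial: the structures stay fixed and only the energy method is swapped. With the saddle point and the minima on both sides kept as optimised at B3LYP-D3(BJ)/def2-SVP, the barrier in electronic energy above the reactant at its lowest located minimum in the gas phase comes to 43.4 kcal/mol at B3LYP-D3(BJ)/def2-SVP, 35.9 kcal/mol at M06-2X/6-311+G(d,p), 36.8 kcal/mol at M06-2X/def2-TZVP, 44.1 kcal/mol at ωB97X-D/def2-SVP and 32.8 kcal/mol at ωB97M-V/def2-TZVP.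

The method that built the geometries makes a natural yardstick for the others, so take them one at a time. Set against B3LYP-D3(BJ)/def2-SVP, M06-2X/6-311+G(d,p)//B3LYP-D3(BJ)/def2-SVP lowers the barrier, counted from the reactant at its lowest located minimum, by 7.5 kcal/mol, both in electronic energy in the gas phase. Next in line, set against B3LYP-D3(BJ)/def2-SVP, M06-2X/def2-TZVP//B3LYP-D3(BJ)/def2-SVP lowers the barrier, counted from the reactant at its lowest located minimum, by 6.6 kcal/mol, both in electronic energy in the gas phase. Finally, set against B3LYP-D3(BJ)/def2-SVP, ωB97X-D/def2-SVP//B3LYP-D3(BJ)/def2-SVP moves the barrier, counted from the reactant at its lowest located minimum, by 0.6 kcal/mol, which counts as about the same, both in electronic energy in the gas phase.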